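`O=[N+]([O-])c1ccc([C:8]#[N+:9][O-:3])cc1.[CH:2]#[CH:5]`

Look at the reacting atoms first. C8 carries a benzene ring with a nitro group para to it, N9 stands next to C8 and bears O3, and C2 and C5 carry one hydrogen each. The step as drawn is `O=[N+]([O-])c1ccc([C:8]#[N+:9][O-:3])cc1.[CH:2]#[CH:5]>>O=[N+]([O-])c1ccc(-[c:8]2[n:9][o:3][cH:5][cH:2]2)cc1`. The step drawn here, read from left to right, is a 1,3-dipolar cycloaddition of a nitrile oxide to an alkyne. Which bonds must form? C8-C2 and O3-C5 form, and a ring of five atoms closes.

What would you forecast from these structures alone? The forecaster reasoned that conjugation with the nitro-bearing ring would stabilise the dipole and slightly raise the barrier. The forecaster judged the bare alkyne a reluctant partner. The forecaster concluded that the barrier should lie a little above that of an unsubstituted nitrile oxide. The forecaster reasoned that two new single bonds would replace two pi bonds in forming an aromatic ring, and that giving up an alkyne's pi system should release more energy than giving up an alkene's.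

So how high is the climb? First settle the convention: unless the sentence names something else, read every energy as electronic energy at ωB97M-V/def2-TZVP on geometries from B3LYP-D3(BJ)/def2-SVP in the gas phase and every barrier as measured from the separated molecules. The calculation gives a barrier of 14.2 kcal/mol in electronic energy above the separated molecules at ωB97M-V/def2-TZVP//B3LYP-D3(BJ)/def2-SVP in the gas phase. The blind forecast of 14.0 kcal/mol for the barrier in electronic energy above the separated molecules at ωB97M-V/def2-TZVP//B3LYP-D3(BJ)/def2-SVP in the gas phase lies 0.2 kcal/mol under the calculated value and counts as a hit.

Now change the kind of energy, and keep your eye on the same saddle point. With zero-point energy you have a barrier of 14.9 kcal/mol in electronic energy with zero-point energy above the separated molecules at ωB97M-V/def2-TZVP//B3LYP-D3(BJ)/def2-SVP in the gas phase. Pass to enthalpy and you reach a barrier of 14.1 kcal/mol in enthalpy above the separated molecules at ωB97M-V/def2-TZVP//B3LYP-D3(BJ)/def2-SVP in the gas phase. And free energy? Here you meet a barrier of 24.3 kcal/mol in free energy (harmonic, 1 atm) above the separated molecules at ωB97M-V/def2-TZVP//B3LYP-D3(BJ)/def2-SVP in the gas phase. The treatment of low modes after Grimme places each vibration's entropy between that of a harmonic oscillator and that of a free rotor, closer to the rotor the softer the vibration, while zero-point energy and enthalpy stay harmonic. That treatment brings you to a barrier of 24.6 kcal/mol in free energy (low modes after Grimme, 1 atm) above the separated molecules at ωB97M-V/def2-TZVP//B3LYP-D3(BJ)/def2-SVP in the gas phase. Next, switch the standard state. The harmonic treatment now stands at a barrier of 22.4 kcal/mol in free energy (harmonic, 1 M) above the separated molecules at ωB97M-V/def2-TZVP//B3LYP-D3(BJ)/def2-SVP in the gas phase. The Grimme treatment stands at a barrier of 22.7 kcal/mol in free energy (low modes after Grimme, 1 M) above the separated molecules at ωB97M-V/def2-TZVP//B3LYP-D3(BJ)/def2-SVP in the gas phase.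

From where do you count? Move the start of the count, and the calculation has a barrier of 18.2 kcal/mol in electronic energy above the complex of the two partners at ωB97M-V/def2-TZVP//B3LYP-D3(BJ)/def2-SVP in the gas phase. The same start in free energy brings a barrier of 20.6 kcal/mol in free energy (harmonic, 1 atm) above the complex of the two partners at ωB97M-V/def2-TZVP//B3LYP-D3(BJ)/def2-SVP in the gas phase.

Where does the step lead? The two sides show a reaction energy of -86.7 kcal/mol in electronic energy between the separate, relaxed molecules of the two sides at ωB97M-V/def2-TZVP//B3LYP-D3(BJ)/def2-SVP in the gas phase. The blind forecast of -70.0 kcal/mol for the reaction energy in electronic energy between the separate, relaxed molecules of the two sides at ωB97M-V/def2-TZVP//B3LYP-D3(BJ)/def2-SVP in the gas phase lies 16.7 kcal/mol over the calculated value. The path shows a reaction energy of -82.7 kcal/mol in electronic energy between the minima at the two ends of the path at ωB97M-V/def2-TZVP//B3LYP-D3(BJ)/def2-SVP in the gas phase. The same path also has a reaction energy of -78.0 kcal/mol in electronic energy between the minima at the two ends of the path at B3LYP-D3(BJ)/def2-SVP in the gas phase.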